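`O=c1o[cH:3][cH:7][cH:8][cH:5]1.F[CH:6]=[CH2:4]>>O=C1O[C@@H:3]2[CH:7]=[CH:8][C@H:5]1[C@@H:6](F)[CH2:4]2`

`O=c1o[cH:3][cH:7][cH:8][cH:5]1.C1CC1[CH:6]=[CH2:4]>>O=C1O[C@@H:3]2[CH:7]=[CH:8][C@H:5]1[C@@H:6](C1CC1)[CH2:4]2`

The two reactions shown share their class: either one, taken from left to right as drawn, is a Diels-Alder reaction of a 2-pyrone with an alkene.

The fluoro member and the cyclopropyl member start from the same pyrone, a six-membered ring made up of the ring oxygen, the carbonyl carbon, C3, C7, C8 and C5. C5 is bonded to the carbonyl carbon, and C3 to the ring oxygen. The partner on the left-hand side is an alkene with its double bond between C6 and C4, and C4 is a methylene end. On the right-hand side of each reaction stands one bridged molecule. It has two bonds that the left-hand side lacks, C5-C6 and C3-C4. These close a new six-membered carbon ring through C3, C7, C8, C5, C6 and C4, and the ester link now bridges C5 and C3. The double bonds C7-C3, C5-C8 and C6-C4 each drop to a single bond, and C8-C7 rises to a double bond. The one group that changes stands on C6: a fluorine atom in the fluoro member, and a cyclopropyl ring, joined through one of its carbons, in the cyclopropyl member. On the left-hand side it sits on an end of the alkene. On the right-hand side it sits on the ring carbon C6, next to C5 and C4.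

A reaction energy is, for both members, the difference between the separate, relaxed molecules of the two sides, left-hand side subtracted from right-hand side; only the kind of energy changes; level and medium stay B3LYP-D3(BJ)/def2-SVP and the gas phase; neither kind of energy has structures of its own: structures and harmonic frequencies are those of B3LYP-D3(BJ)/def2-SVP; reaction energies are ranked with their signs, the more negative being the lower, and not ranked at 1.0 kcal/mol or less apart; in the free energies the temperature is 298.15 K and each molecule is an ideal gas at 1 atm; two molecules end as one in both reactions: translation and rotation are given up for vibration, a loss of entropy that the free energy counts and the electronic energy does not. The reaction energies in electronic energy are -27.1 kcal/mol (the fluoro member) and -25.6 kcal/mol (the cyclopropyl member); the two differ by 1.5 kcal/mol, with the fluoro member the lower. In free energy, -8.8 kcal/mol is computed as the reaction energy of the fluoro member, -7.0 kcal/mol as that of the cyclopropyl member; the two differ by 1.8 kcal/mol, with the fluoro member the lower. Subtracting the fluoro member's reaction energy from the cyclopropyl member's gives the energy of a formal exchange: the cyclopropyl member's reaction forwards, the fluoro member's backwards. As the kind of energy changes, the fluoro member's reaction energy shifts by +18.3 kcal/mol, the cyclopropyl member's by +18.6 kcal/mol; the difference reads +1.5 kcal/mol in electronic energy and +1.8 kcal/mol in free energy and so changes by 0.3 kcal/mol. In this class, where 178 pairs of 125 reactions are counted, by size, reaction energies shift by 18.7 kcal/mol in the median and differences change by 0.3 kcal/mol; eight in ten differences change by no more than 0.7 kcal/mol; a lower member can be named in electronic energy in 124 pairs: in free energy the same member is lower in 109, the other in none, and the call is too close in 15; this pair was itself counted. If the pair is a new one of this class, the difference in free energy can be put equal to the one in electronic energy, a rule that is off by 0.7 kcal/mol or less eight times out of ten; of the 124 ranked pairs the ranking survives in 109; single reaction energies are shifted at least twice as much, 18.7 kcal/mol against 0.3 kcal/mol in the median; whether the harmonic treatment is right in itself, these counts do not say. This pair's own difference changes by 0.3 kcal/mol between the two settings, within the rule's 0.7 kcal/mol; and the fluoro member keeps the lower reaction energy from electronic energy to free energy.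

How often such an estimate holds was counted on some computed cases of the class; for further cases it may hold less often.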